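I start with what is drawn. The reactant is `C=[CH:5][O:4]/[C:9](N)=[C:1](\C)O`. O4 is an ether oxygen. On one side it holds C5, a carbon of a vinyl group. On the other side it holds C9. C9 carries an amino group and is double bonded to C1. C1 carries a methyl group and a hydroxyl group.

The product is `C=[CH:5][C@:1](C)(O)[C:9](N)=[O:4]`. Now the vinyl group sits on C1 through C5. C1 holds four different groups and is a stereocentre. C9 has become the carbon of a primary amide, with O4 as its carbonyl oxygen.

I list the changes. C1-C5 forms. C5-O4 breaks. C9-O4 rises to a double bond. C9-C1 drops to a single bond. The reacting atoms are C1, C5, O4 and C9, and at the transition state they form a ring of four atoms.

What would one say from the structures alone? The forecaster pictured a cyclic shift through a single saddle point with nothing to suggest an intermediate, so it expected the bonds to change in one continuous motion. The forecaster reasoned that the amino and hydroxyl groups push electron density toward the ether bond, and it thought that they would support positive character at C9 as that bond stretches. The ether bond should then give way while the new carbon-carbon contact is still long. The forecaster argued that the strong amide carbonyl makes the step release energy, so the transition state should come early. The forecaster thought the same groups would ease the climb, so it expected a barrier that is easy to pass.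

Now I walk the path. I need conventions. For bonding, charges are IAO charges and bond orders are Wiberg bond orders in the IAO basis. For energies, what follows is electronic energy at B3LYP-D3(BJ)/def2-SVP in the gas phase wherever nothing else is named, with each barrier counted from the minimum at the reactant end of the path.

I stop at a point on the reactant side and look at the C1 to C5 distance and at the ether bond: at 24% of the stretch of the path in which the bonds change the electronic energy at B3LYP-D3(BJ)/def2-SVP in the gas phase is 37.0 kcal/mol above the minimum at the reactant end of the path, with C1-C5 at 2.23 Å (bond order 0.15), C5-O4 at 1.45 Å (0.91).

Where is the top? The transition state lies at 48% of the stretch of the path in which the bonds change. On its position: the blind forecast that the transition state would be early does not hold: judged by how far the bond changes have come, the transition state is central.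

How high is it? The saddle point stands for a 50.7 kcal/mol barrier in electronic energy above the minimum at the reactant end of the path at B3LYP-D3(BJ)/def2-SVP in the gas phase. A second level on the same geometry yields a 51.1 kcal/mol barrier in electronic energy above the minimum at the reactant end of the path at ωB97M-V/def2-TZVP//B3LYP-D3(BJ)/def2-SVP in the gas phase. As for the height, the blind forecast of 20.0 kcal/mol for the barrier in electronic energy above the minimum at the reactant end of the path at B3LYP-D3(BJ)/def2-SVP in the gas phase lies 30.7 kcal/mol under the calculated value.

Where along the path does each of these contacts change? C1-C5 is half changed at 50% of the stretch of the path in which the bonds change. C5-O4 is half changed at 51% of that stretch. Regarding the sequence, the blind forecast that C5-O4 would change before C1-C5 along the path stays open: the calculation does not settle it.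

Then the course of the path as a whole. The forecast that the path would run in one stage holds: along the path the bonds change in one stage.

I finish near the product end. There I look at the same two distances once more, and at where the energy stands: at 97% of the stretch of the path in which the bonds change the electronic energy at B3LYP-D3(BJ)/def2-SVP in the gas phase is 0.4 kcal/mol below the minimum at the reactant end of the path, with C1-C5 at 1.67 Å (bond order 0.91), C5-O4 at 2.21 Å (0.05).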